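In `c1ccc([C:2]([CH2:4][O:9][CH:6]=[CH2:5])=[CH2:1])nc1` the pyridine ring sits on C2, joined through the ring carbon next to its nitrogen. C2 is the middle carbon of a three-carbon unit. On one side it carries C1, a terminal methylene tied to it by a double bond; on the other side it carries C4, a methylene group that leads to the ether oxygen O9. O9 bears a vinyl group: C6, with one hydrogen, is attached to the oxygen, and C5 is the methylene end of that vinyl group. Only hydrogens sit on C1, C4, C5 and C6, so the pyridine ring on C2 is the one substituent on the six reacting atoms. The pyridine itself is a six-membered ring with one nitrogen, and as drawn none of its bonds changes.

On the way to `[CH2:4]=[C:2]([CH2:1][CH2:5][CH:6]=[O:9])c1ccccn1`, the two methylene ends meet and a new bond C5-C1 forms. O9-C4 breaks in the same step. C6-O9 rises to a double bond, and C4-C2 rises to a double bond. C5-C6 drops to a single bond, and C2-C1 drops to a single bond. At the transition state the atoms C1, C2, C4, O9, C6 and C5 make up a ring of six atoms, in the shape of a boat.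

The product is an open-chain aldehyde. O9 is now the carbonyl oxygen on C6, and C6 keeps its one hydrogen. C5 and C1 are two methylene groups in a row, linking the aldehyde carbon to C2. The pyridine ring stays on C2, joined through the same ring carbon, and C2 is now the inner carbon of a terminal alkene whose methylene end is C4. The chain has five carbons, and the pyridine ring stands on the fourth, counted from the aldehyde carbon.

A card of this reaction's class is counted over 54 reactions that we have computed ourselves, each with a path that joins its two ends; each is, as drawn, a Claisen-type [3,3]-sigmatropic rearrangement of an allyl vinyl or allyl aryl ether, sulfide or amine; all of them are computed here along the path that passes through a boat-shaped saddle point, and start from a 5-substituted allyl vinyl ether. At ωB97M-V/def2-TZVP//B3LYP-D3(BJ)/def2-SVP in the gas phase, all energies are electronic; a barrier counts from the minimum at the reactant end of the path. The card's median barrier is 35.9 kcal/mol, and eight of ten of its barriers lie between 33.5 kcal/mol and 37.6 kcal/mol. How far such an estimate carries, the members show: left out in turn and given the median of the others, they are missed by 1.3 kcal/mol on the mean; for 83% of them the estimate lies within two kcal/mol. The card's estimate for this reaction, made without it, comes to 35.9 kcal/mol. Its calculated barrier is 34.4 kcal/mol. Among the card's barriers this one lies inside the span that holds eight of ten. The estimate missed by 1.5 kcal/mol, too high; that is about as large as the card's mean error of 1.3 kcal/mol. At the saddle point, C5-C1: between 2.31 Å and 2.43 Å in eight of ten of the card's reactions, 2.38 Å by the card's estimate, 2.38 Å in the calculation; O9-C4: between 1.87 Å and 1.97 Å in eight of ten of the card's reactions, 1.94 Å by the card's estimate, 1.94 Å in the calculation. By how far its bonds have changed, this is a central transition state.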